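What sits on the reacting atoms? In `[CH2:2]=[C:8](C)COC`, C8 carries a methyl group and a methoxymethyl group, while C2 is a bare methylene. In `[CH2:6]=[N+:9]=[N-:3]`, the chain runs from the methylene carbon C6 through N9 to the terminal N3. Two pairings of the chain ends with the ends of the double bond close a ring.

What does each pairing have to do? The substituted carbon at nitrogen path, `[CH2:6]=[N+:9]=[N-:3].COC[C:8](C)=[CH2:2]>>COC[C@:8]1(C)[N:3]=[N:9][CH2:6][CH2:2]1`, forms C6-C2 and N3-C8 and gives `COC[C@@]1(C)CCN=N1`. The substituted carbon at carbon path, `[CH2:6]=[N+:9]=[N-:3].COC[C:8](C)=[CH2:2]>>COC[C@:8]1(C)[CH2:6][N:9]=[N:3][CH2:2]1`, forms C6-C8 and N3-C2 and gives `COC[C:8]1(C)[CH2:6][N:9]=[N:3][CH2:2]1`. On both paths C6-N9 drops to a single bond, and so does the double bond between C2 and C8. At either transition state the reacting atoms form a ring of five atoms. Both paths make two new bonds; what differs is which end of the chain reaches C8.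

What can be said from the drawings, before any calculation? The forecaster reasoned that C6 would be the strongly nucleophilic end of the chain. It reasoned that the two groups on C8 would push density onto C2 and, mistakenly, that this would make C2 the accepting carbon, when added density would make it the donating one. From that premise, the forecaster argued that pairing C6 with C2 would give the better orbital overlap in the bond that leads. The forecaster thought that a carbon-carbon bond at C8 would force C6 into contact with the methyl and methoxymethyl groups. The slimmer nitrogen end at C8 should relieve that contact. The forecaster expected that the substituted carbon at nitrogen path would have the lower barrier, and it guessed a size for the gap between the two.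

What follows is electronic energy at ωB97M-V/def2-TZVP on geometries from B3LYP-D3(BJ)/def2-SVP in the gas phase wherever nothing else is named, with each barrier counted from the separated molecules. The blind forecast that the substituted carbon at nitrogen path would have the lower barrier holds: the barrier in electronic energy above the separated molecules at ωB97M-V/def2-TZVP//B3LYP-D3(BJ)/def2-SVP in the gas phase on the substituted carbon at nitrogen path, 17.0 kcal/mol, is lower than that on the substituted carbon at carbon path, 18.8 kcal/mol. As for the size of the gap, the blind forecast of 3.0 kcal/mol for the gap by which the substituted carbon at nitrogen path would lie below the other, both barriers taken in electronic energy above the separated molecules at ωB97M-V/def2-TZVP//B3LYP-D3(BJ)/def2-SVP in the gas phase, came out 1.2 kcal/mol too large, which counts as a hit.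

What, then, is the gap itself? The barrier in electronic energy above the separated molecules at ωB97M-V/def2-TZVP//B3LYP-D3(BJ)/def2-SVP in the gas phase of the substituted carbon at carbon path lies 1.8 kcal/mol above that of the substituted carbon at nitrogen path. In the calculation, the substituted carbon at nitrogen path is favoured over the substituted carbon at carbon path, of the paths computed.

What do the two transition states look like? Bond orders are Wiberg bond orders in the IAO basis, at B3LYP-D3(BJ)/def2-SVP. How far have the new bonds come? C6-C2 stands at 36% of its change in bond order at the transition state of the substituted carbon at nitrogen path, and N3-C8 stands at 28% of its change in bond order. The rival saddle point needs the same check. C6-C8 stands at 36% of its change in bond order at the transition state of the substituted carbon at carbon path, and N3-C2 stands at 32% of its change in bond order. C6-C8 and N3-C2 are about equally far along at the transition state of the substituted carbon at carbon path.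

Does the position along the path tell the two saddle points apart? The transition state is early in both paths. Set side by side, the mean share of their change in bond order that the two forming bonds have made at the transition state of the substituted carbon at nitrogen path, 32%, and that at the transition state of the substituted carbon at carbon path, 34%, are about the same. And how evenly do the two new bonds move on each path? The synchronicity at the transition state of the substituted carbon at carbon path, 0.94, is larger than that at the transition state of the substituted carbon at nitrogen path, 0.87.

What of the finished rings? The reaction energy in electronic energy between the separate, relaxed molecules of the two sides at ωB97M-V/def2-TZVP//B3LYP-D3(BJ)/def2-SVP in the gas phase on the substituted carbon at nitrogen path, -41.4 kcal/mol, is lower than that on the substituted carbon at carbon path, -38.4 kcal/mol.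

One check remains: the same two geometries, with the energy taken at the level that produced them. The barrier in electronic energy above the separated molecules at B3LYP-D3(BJ)/def2-SVP in the gas phase on the substituted carbon at carbon path, 15.1 kcal/mol, is higher than that on the substituted carbon at nitrogen path, 13.1 kcal/mol.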